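How high is the barrier for this carbamate, and what do the bonds look like at the top?

Start with what the forecaster could see, and what not. It saw the drawn structures, the bonds that change and the kind of energy asked for, and it saw no number of the calculation. The reaction in front of it was this: `c1(CC[C@@H]2N([C:8](=[O:4])[O:3][C:9](C)([CH3:1])C)[C@@H](CCC2)CCc2cc(cc(c2)F)F)cc(cc(F)c1)F>>[C:9](C)(=[CH2:1])C.c1c(F)cc(cc1CC[C@H]1N([C:8](=[O:3])[OH:4])[C@@H](CCc2cc(F)cc(F)c2)CCC1)F`. The reaction is a loss of isobutene from a tert-butyl carbamate.

Read the drawing with me. In the reactant, C9 is the central carbon of the tert-butyl group. It carries O3 and the methyl carbon C1, and C1 carries H1. O3 is joined to the carbonyl carbon C8, the carbonyl oxygen is O4, and C8 stands on the ring nitrogen. In the products, O4-H1 forms, C9-O3 breaks and C1-H1 breaks. C8-O4 turns into a single bond, O3-C8 turns into a double bond, and C9-C1 becomes a double bond.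

Now the reasoning. The forecaster reasoned that the tertiary carbon C9 could carry substantial positive charge. It expected C9-O3 to stretch far ahead of the hydrogen transfer. It pictured a tight ion pair at the transition state, with the proton in mid-flight. The forecaster argued that this charge separation would be costly in the gas phase, which would keep the barrier high. It thought that the tertiary centre would make the step much easier than for a primary or secondary ester. The forecaster reasoned that nitrogen donation would make O4 more basic, and that the barrier should fall slightly below that of a simple tert-butyl ester. It judged the difluorophenyl rings too remote to matter electronically. The forecaster thought that the hydrogen would sit closer to carbon or be roughly shared, since a strongly basic oxygen would meet a very acidic methyl group.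

Now to the calculation. OrbMol v2 (a neural network potential) provided the structures and energies. The potential stands in for ωB97M-V in def2-TZVPD. A small network taught on like steps at the potential's target DFT level adjusted the electronic energies and left the geometries unchanged. The zero is the starting minimum, with gas-phase electronic energy.

The reactant faces a barrier that comes to 40.7 kcal/mol; the blind guess of 39.0 kcal/mol for the barrier turned out 1.7 kcal/mol too low. For the step as a whole there is a 7.9 kcal/mol reaction energy between the path's two minima, with the products together as one complex. A single initial conformer underlies the barrier.

Next, the bonds. GFN2-xTB gave the Wiberg bond orders. Around C8 and C9 the saddle point carries a bond order of 1.33 for C8-O4 in the transition structure, a bond order of 1.39 for O3-C8 and a bond order of 1.35 for C9-C1.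

Take the carbon-oxygen bond to the tert-butyl group, where the saddle point shows a bond order of 0.23 for C9-O3. The reactant has C9-O3 measuring 1.47 Å in the path's first minimum, and the saddle point has C9-O3 measuring 2.15 Å in the transition structure. The guess of 2.25 Å for C9-O3 came out 0.10 Å too long.

Now turn to the hydrogen, which the saddle point holds between two atoms, with a bond order of 0.54 for C1-H1 and a bond order of 0.28 for O4-H1. On the carbon side, the optimised reactant has C1-H1 measuring 1.09 Å at the start of the path, and the saddle point shows C1-H1 at 1.25 Å in the transition structure. On the oxygen side, the product has O4-H1 of length 0.98 Å at the path's end, and the saddle point shows O4-H1 at 1.39 Å at the transition state. The forecast of 1.35 Å for O4-H1 proved 0.04 Å too short. The electronic energies include no zero-point energy, while a hydrogen moves in this step.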